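`C[Si](C)(C)[N:1]=[N+:9]=[N-:4].C=CC[CH:2]=[CH2:5]`

The ring in which the bonds change has five atoms: N1, N9 and N4 of the azide `C[Si](C)(C)N=[N+]=[N-]` and C2 and C5 of one double bond of `C=CCC=C`. The step as drawn is `C[Si](C)(C)[N:1]=[N+:9]=[N-:4].C=CC[CH:2]=[CH2:5]>>C=CC[C@@H:2]1[N:4]=[N:9][N:1]([Si](C)(C)C)[CH2:5]1`. The step drawn here, read from left to right, is a 1,3-dipolar cycloaddition of an azide to an alkene.

N1 carries the trimethylsilyl group, N9 is the middle nitrogen with the formal positive charge, and N4 is the terminal nitrogen with the formal negative charge. C5 is a methylene end, and C2 carries the allyl chain, whose own double bond stands unchanged in the product as drawn. Two bonds form, N1-C5 and N4-C2: the labels join the silylated nitrogen N1 to the methylene end and the terminal nitrogen N4 to the carbon with the allyl chain. N1-N9 drops to a single bond, and C5-C2 drops to a single bond. The product as drawn is a five-membered ring of three nitrogens and two carbons, with the trimethylsilyl group on N1. The drawing leaves open the height of the barrier, the place of the transition state on the path, and the order in which the two new bonds arise.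

Unless something else is named, barriers are counted from the complex of the two partners and given in electronic energy, in the gas phase, at B3LYP-D3(BJ)/def2-SVP. By bond order is meant the Wiberg bond order in the IAO basis. Where does the transition state lie? The transition state comes at 45% of the stretch of the path in which the bonds change. And how far have the two forming bonds come there? Early or late is judged here by the bond orders: on average the two forming bonds have come 38% of their way at the transition state (early under 40%, late over 60%), which makes it early; the place on the way, in per cent of the stretch, is a second measure. How high does that point stand? The calculation assigns it a barrier that comes to 21.1 kcal/mol in electronic energy above the complex of the two partners at B3LYP-D3(BJ)/def2-SVP in the gas phase. Beside it stands a barrier that comes to 25.2 kcal/mol in electronic energy above the complex of the two partners at ωB97M-V/def2-TZVP//B3LYP-D3(BJ)/def2-SVP in the gas phase.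

The atoms to look at next are N1 and C5 as one pair and N4 and C2 as the other. 49% of the way along the stretch of the path in which the bonds change, the electronic energy at B3LYP-D3(BJ)/def2-SVP in the gas phase lies 20.9 kcal/mol above the complex of the two partners; N1-C5 measures 2.07 Å (bond order 0.43), N4-C2 measures 2.08 Å (0.43). Do N1-C5 and N4-C2 change together, or one after the other? Along the path N4-C2 and N1-C5 change together. The path has a single stage.

Then the look turns once more to N1, C5, N4 and C2. 100% of the way along the stretch of the path in which the bonds change, the electronic energy at B3LYP-D3(BJ)/def2-SVP in the gas phase lies 11.4 kcal/mol below the complex of the two partners; N1-C5 measures 1.56 Å (bond order 0.93), N4-C2 measures 1.58 Å (0.93). At 100% of that stretch the path is not yet at its end: the energy there lies 6.5 kcal/mol above the minimum at the product end of the path. The calculation gives a reaction energy that comes to -17.9 kcal/mol in electronic energy between the minima at the two ends of the path at B3LYP-D3(BJ)/def2-SVP in the gas phase.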